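Question: how high is the barrier for opening the three-membered ring of `CC(=O)[C:2]1=[C:4]([NH2:9])[CH:3]1C` to `C/C=C(\[C-]=[NH2+])C(C)=O`, how long is the breaking bond at the saddle point, and where on the path does that saddle point lie?

On seeing the structures, the forecaster thought of a ring opening that would leave C4 as a divalent carbon carrying the amino group. The forecaster reasoned that the lone pair on N9 would donate strongly into the empty orbital on C4. It reasoned that the acetyl group on C2 would accept electron density from the new alkene, so that the open form would be a push-pull conjugated system. The forecaster argued that an unstabilized open form would lie very high in energy, and it reasoned that the amino and acetyl groups should pull this one down. It therefore expected a barrier of middling height. The forecaster assumed that the step would release energy and that the nitrogen would begin to donate as soon as the breaking bond was appreciably stretched. It concluded that the bond should be stretched beyond a normal single bond at the saddle point but should still be short of separation, which to the forecaster meant a central transition state.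

The drawn structures fix the bookkeeping. The ring consists of C2, C3 and C4; C2 bears the acetyl group, C3 a methyl group and a hydrogen, C4 the amino group. C3-C4 breaks. C2-C4 drops to a single bond, and C3-C2 and C4-N9 rise to double bonds. In the product C4 is drawn with a negative formal charge and N9 with a positive one.

Now the calculation. The geometry starts with C3-C4 at 1.49 Å at the reactant end of the path, and the saddle point has C3-C4 at 1.97 Å at the transition state. Its character as a saddle point is marked by a single imaginary frequency of 485i cm-1, and the path runs in one stage. For the electronic picture, charges are IAO charges and bond orders are Wiberg bond orders in the IAO basis, at B3LYP-D3(BJ)/def2-SVP. The calculation gives C3-C4 with a bond order of 0.52 at the transition state and C4-N9 with a bond order of 1.44. The two other ring bonds appear as C2-C4 with a bond order of 1.42 and C3-C2 with a bond order of 1.29. As a gauge of progress, C3-C4 has covered 48% of the way to its product bond order. The carbon that is set free carries 0.15 e on C4 at the reactant end of the path and then -0.05 e on C4 at the transition state.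

For the energies a convention is needed: energies are given in electronic energy at ωB97M-V/def2-TZVP//B3LYP-D3(BJ)/def2-SVP in the gas phase, unless something else is named, and a barrier is counted from the minimum at the reactant end of the path. The calculation gives a barrier of 27.9 kcal/mol in electronic energy above the minimum at the reactant end of the path at ωB97M-V/def2-TZVP//B3LYP-D3(BJ)/def2-SVP in the gas phase. For the balance between the two ends it gives a reaction energy of 3.8 kcal/mol in electronic energy between the minima at the two ends of the path at ωB97M-V/def2-TZVP//B3LYP-D3(BJ)/def2-SVP in the gas phase. The forecaster's assumption that the step would release energy does not hold at this level.

The verdicts, item by item. On the bond length: the blind forecast of 1.97 Å for C3-C4 at the transition state came out exactly right, which counts as a hit. On the place of the saddle point: the blind forecast that the transition state would be central holds: the saddle point is central. On the barrier: the blind forecast of 21.0 kcal/mol for the barrier in electronic energy above the minimum at the reactant end of the path at ωB97M-V/def2-TZVP//B3LYP-D3(BJ)/def2-SVP in the gas phase came out 6.9 kcal/mol too low.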